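`CC/[CH:6]=[CH:5]/[CH2:8][O:2][C:7]#[N:3]>>CC[C@H:6]([CH:5]=[CH2:8])[N:3]=[C:7]=[O:2]`

`COC/[CH:6]=[CH:5]/[CH2:8][O:2][C:7]#[N:3]>>COC[C@H:6]([CH:5]=[CH2:8])[N:3]=[C:7]=[O:2]`

Taken from left to right as drawn, the one reaction is a [3,3]-sigmatropic rearrangement of an allylic cyanate or thiocyanate to an isocyanate or isothiocyanate and so is the other.

In both reactions the same six atoms change their bonds: C6, C5, C8, O2, C7 and N3. On the left-hand side of each stands an open-chain allylic cyanate, with the cyanate oxygen O2 on the methylene carbon C8 and the alkene C5-C6 next to C8. On the right-hand side stands an isocyanate, with its nitrogen N3 on C6 and a terminal vinyl group, C5 and C8, also on C6. The new bond is N3-C6; O2-C8 is gone. C5-C6 drops to a single bond and C8-C5 rises to a double bond. N3-C7, triple on the left, is double on the right, and C7-O2 rises to a double bond. The one changed group is on C6: an ethyl group in the ethyl member, a methoxymethyl group in the methoxymethyl member. It stands directly on C6 on both sides, and C6 is an atom whose bonds change.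

Both reaction energies are defined alike: the difference between the reactant and the product, each at its lowest located minimum, with the left-hand side subtracted; lower means further towards the negative; at 1.0 kcal/mol or less apart, two reaction energies are too close to call; gas phase and electronic energy are common to the four reaction energies; at neither level is a structure relaxed again: reactants and products stand as optimised at B3LYP-D3(BJ)/def2-SVP.

The reaction energies at B3LYP/def2-SVP are -28.0 kcal/mol (the ethyl member) and -29.8 kcal/mol (the methoxymethyl member): the methoxymethyl member is lower in reaction energy by 1.8 kcal/mol.

The ethyl member has a reaction energy of -29.7 kcal/mol at B3LYP-D3(BJ)/def2-SVP, the methoxymethyl member one of -30.4 kcal/mol, 0.7 kcal/mol from each other: no lower member is named.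

Subtracting the ethyl member's reaction energy from the methoxymethyl member's gives the energy of a formal exchange: the methoxymethyl member's reaction forwards, the ethyl member's backwards.

The ethyl member's reaction energy shifts by -1.7 kcal/mol between B3LYP/def2-SVP and B3LYP-D3(BJ)/def2-SVP; the methoxymethyl member's shifts by -0.6 kcal/mol; the difference reads -1.8 kcal/mol at B3LYP/def2-SVP and -0.7 kcal/mol at B3LYP-D3(BJ)/def2-SVP and so changes by 1.1 kcal/mol.

For this class the count runs over 206 pairs, which draw on 148 reactions: a reaction energy shifts by 1.0 kcal/mol in the median, a difference by 0.7 kcal/mol (sizes only); eight in ten differences change by 1.4 kcal/mol at most; a lower member is named at B3LYP/def2-SVP in 144 pairs; at B3LYP-D3(BJ)/def2-SVP that member stays lower in 125, gives way in none, and the call is too close in 19; this pair was itself counted.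

In the case of one more pair from this class, take the difference at B3LYP-D3(BJ)/def2-SVP to be its value at B3LYP/def2-SVP: within 1.4 kcal/mol of that value eight times out of ten; the ranking is kept in 125 of 144 ranked pairs; the 0.7 kcal/mol of a difference compares with 1.0 kcal/mol for a reaction energy on its own: larger, though not double; the 1.4 kcal/mol reflects how the differences scatter, not how accurate either level is.

In this pair the difference changes by 1.1 kcal/mol, within the rule's 1.4 kcal/mol; the ranking that can be given at B3LYP/def2-SVP, with the methoxymethyl member lower, is too close to call at B3LYP-D3(BJ)/def2-SVP.

How often such an estimate holds was counted on some computed cases of the class; for further cases it may hold less often.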